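`CC[CH:1]=[N+:8]=[N-:6].c1coc([C:5]#[CH:7])n1>>CC[C@@H:1]1[N:8]=[N:6][C:5](c2ncco2)=[CH:7]1`

`[CH2:1]=[N+:8]=[N-:6].c1coc([C:5]#[CH:7])n1>>c1coc([C:5]2=[CH:7][CH2:1][N:8]=[N:6]2)n1`

The two reactions drawn here belong to one class: read from left to right, each is a 1,3-dipolar cycloaddition of a diazo compound to an alkyne.

The single change between the two structures is the group on C1: the ethyl member carries an ethyl group there, the hydrogen member a hydrogen. C1 is the carbon of the diazo unit, so the ethyl member starts from diazopropane and the hydrogen member from diazomethane. The diazo unit runs C1, N8, N6, with the formal positive charge on N8 and the formal negative charge on N6. The alkyne is the same in both members: an oxazole ring with an ethynyl group on the ring carbon between its oxygen and nitrogen, C5 being the alkyne carbon attached to that ring and C7 the terminal alkyne carbon. Two bonds form, C1-C7 and N6-C5, and no bond breaks as drawn. C1-N8 drops to a single bond, and the triple bond C7-C5 becomes a double bond. The changed group sits directly on C1, an atom that gains a bond. Each product is a five-membered ring of C1, N8, N6, C5 and C7, with double bonds between N8 and N6 and between C5 and C7, and the oxazole ring on C5. In the ethyl member's product C1 is a stereocentre; in the hydrogen member's product it is a ring methylene.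

Every barrier below is an electronic energy in the gas phase; both levels are asked on one set of geometries, optimised at B3LYP-D3(BJ)/def2-SVP; gaps of 1.0 kcal/mol or less are left uncalled; for either member a barrier is the height above the separated molecules.

At M06-2X/def2-TZVP one finds a barrier of 11.9 kcal/mol for the ethyl member and of 15.1 kcal/mol for the hydrogen member, a gap of 3.2 kcal/mol with the ethyl member as the lower.

At ωB97M-V/def2-TZVP the calculation gives 10.9 kcal/mol for the ethyl member and 14.3 kcal/mol for the hydrogen member; the gap is 3.4 kcal/mol, and the lower barrier is the ethyl member's.

The change from M06-2X/def2-TZVP to ωB97M-V/def2-TZVP moves the ethyl member's barrier by -1.0 kcal/mol and the hydrogen member's by -0.8 kcal/mol; taken as the hydrogen member's barrier less the ethyl member's, the gap is +3.2 kcal/mol at M06-2X/def2-TZVP and +3.4 kcal/mol at ωB97M-V/def2-TZVP, a move of 0.2 kcal/mol.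

Taking the counted pairs of the class together, 329 pairs of 315 reactions, a single barrier moves by a median of 1.7 kcal/mol, the gap of a pair by a median of 0.2 kcal/mol, signs left aside; eight of ten gaps keep within 0.5 kcal/mol; the order that is called at M06-2X/def2-TZVP, in 252 pairs, stands at ωB97M-V/def2-TZVP in 239, is turned round in none and is too close to call in 13; the count holds this pair too.

Where a further pair of the class comes in, the gap at M06-2X/def2-TZVP stands for the gap at ωB97M-V/def2-TZVP, give or take 0.5 kcal/mol in eight cases of ten; against a gap's 0.2 kcal/mol, a barrier's own median move is 1.7 kcal/mol: twice as much or more; none of these numbers says how accurate either level is.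

For this pair the gap's move is 0.2 kcal/mol: within the 0.5 kcal/mol of eight in ten; the ethyl member has the lower barrier at M06-2X/def2-TZVP and at ωB97M-V/def2-TZVP alike: the order holds.

How often such an estimate holds was counted on some computed cases of the class; for further cases it may hold less often.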